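`COC[CH2:1][CH:5]=O`

Notes for later, start with the drawing. C5 is an aldehyde carbon: it carries the carbonyl oxygen and H5. Bonded to it is C1, a methylene carbon with H1, another hydrogen and a methoxymethyl group, whose ether oxygen has one carbon between it and C1. The reactant is an open-chain aldehyde with a methoxy group at the end of its chain, and here is the step with its labels: `COC[CH2:1][CH:5]=O>>COC[CH:1]=[C:5]=O.[H][H]`. A hydrogen-hydrogen bond forms, two carbon-hydrogen bonds break and a carbon-carbon single bond becomes a double bond: this step and the other members of its class, steps that start from one molecule, taken from two public data sets and computed anew, share this pattern of bonds. In the steps of one class the same bonds change and the same ones share an atom; the members have at most 9 non-hydrogen atoms.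

Here the two hydrogens come one from each reacting carbon. C1-H1 breaks and C5-H5 breaks, and H1-H5 forms, giving the hydrogen molecule `[H][H]`. One molecule goes in, two come out. At the saddle point the reacting atoms C1, C5, H5 and H1 form a ring of four atoms. The other product is the ketene `COC[CH:1]=[C:5]=O`. What is new in it is C1-C5, which rises to a double bond: C1 now bears one hydrogen and the methoxymethyl group, and C5, now free of hydrogen, stands between C1 and the carbonyl oxygen, with a double bond to each.

In this class one molecule passes through the saddle point; level, geometries and harmonic frequencies: B3LYP-D3(BJ)/def2-SVP, gas phase; both barriers count from the minimum at the reactant end of the path. At absolute zero the vibrations still hold energy, the zero-point energy; its change up to the saddle point corrects the electronic barrier. With zero-point energy the barrier of this step reads 75.9 kcal/mol, in electronic energy 81.3 kcal/mol: they differ by the correction, -5.4 kcal/mol. The class is counted over 87 steps: their median correction is -6.7 kcal/mol, and four in five of them fall between -7.6 kcal/mol and -5.9 kcal/mol; the step told here lies over that range. For a further step of the class: its electronic barrier less 6.7 kcal/mol, margin 0.9 kcal/mol: enough in at least four of five counted steps. Here: 74.6 kcal/mol with the median correction, 75.9 kcal/mol by the calculation: 1.3 kcal/mol apart, outside the margin.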